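Notes to self, on one proton shift. The drawn structures first: `c1cc2cc(ccc2n1C)NS(c1cc2c([nH]c([nH:7][c:2]2=[O:8])=O)cc1)(=O)=O.[OH2:1]>>c12ccc(NS(c3cc4c(cc3)[nH]c([n:7][c:2]4[OH:8])=O)(=O)=O)cc2ccn1C.[OH2:1]`.

Reading the left side: the substrate has a six-membered ring holding two nitrogens and two carbonyl carbons, and this ring is fused to a benzene ring. A sulfonamide link joins that benzene ring to a methylindole. N7 stands between two carbonyl carbons, and C2 is one of them. N7 carries H7, and C2 carries O8 as its carbonyl oxygen. The water is O1 with H1 among its hydrogens. On the right side the former H1 sits on O8, the former H7 sits on O1, and N7 bears no hydrogen, so the water on the right is again water, now holding H7 in place of H1. N7-H7 and H1-O1 break, while O8-H1 and H7-O1 form.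

The step is a proton shift from a nitrogen to the oxygen of the carbonyl group beside it, with water carrying the proton.

The forecaster had the drawings, the changing bonds, the method and the questions, and no number. The forecaster pictured the water as a bridge across N7 and O8. It pictured the water handing H1 to O8 while taking H7 from N7 in one concerted relay. It reasoned that N7 between two carbonyl groups would be a fairly good proton donor. The forecaster expected the step to be clearly uphill because a strong carbon-oxygen double bond would be traded for a hydroxyl imine form. It inferred that the transition state should be fairly late. The forecaster argued that a shift with no water would cost much more and that the bridge should ease this cost. The forecaster assumed that nothing in the gas phase would stabilise the charge separation. It guessed one figure for the barrier from these points.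

At the transition state both protons should sit roughly between their two partners, and the water should look like neither clean hydroxide nor clean hydronium. The forecaster reasoned that a late step and a strong acceptor in O8 should shift H1 largely toward O8, which would leave H1-O1 clearly stretched. H7 should be close to shared between N7 and O1. The forecaster thought that oxygen-hydrogen distances in such a state would be shorter than nitrogen-hydrogen ones, and it guessed a length for each of H1-O1 and H7-O1.

On to the calculation.

The origin of both geometries and energies is the neural network potential OrbMol v2. The potential aims to copy ωB97M-V/def2-TZVPD. A small network taught on like steps at the potential's target DFT level adjusted the electronic energies and left the geometries unchanged.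

Gas-phase electronic energy is meant, measured from the two partners' complex.

How high does the step stand? The calculation returns a 21.2 kcal/mol barrier. The blind forecast of 20.0 kcal/mol for the barrier proved 1.2 kcal/mol too low. For the step as a whole, next comes a 10.3 kcal/mol reaction energy, between the path's two minima, with the products together as one complex. The barrier counts from one conformer and arrangement of the partners, and a lower one is not ruled out.

Now the bonds themselves. Wiberg bond orders were computed with GFN2-xTB. Around C2 I note an N7-C2 bond order of 1.37 at the saddle point and a C2-O8 bond order of 1.39. The bonds to H1 show an O8-H1 bond order of 0.43 and an H1-O1 bond order of 0.40. The bonds to H7 show an H7-O1 bond order of 0.48 and an N7-H7 bond order of 0.39.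

Then the lengths. For reference I keep N7-H7 at 1.02 Å at the path's start and H1-O1 at 0.97 Å at the path's start. Beside them go O8-H1 at 0.99 Å at the path's end and H7-O1 at 0.98 Å at the path's product end. The saddle point itself has N7-H7 of length 1.29 Å at the saddle point and O8-H1 at 1.19 Å at the saddle. On the side of the water's original proton there is H1-O1 at 1.25 Å in the transition state; the guess of 1.30 Å for H1-O1 lay 0.05 Å too long. The remaining bond shows H7-O1 of length 1.21 Å at the transition state, and the forecast of 1.20 Å for H7-O1 ended up 0.01 Å too short. Zero-point energy is not part of the electronic energies, and a hydrogen moves in this step.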